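`CC(=O)[N:4]=[S@:8](c1ccco1)[CH2:6][C:2](C)=[CH2:9]`

The acetyl group sits on N4 and the furan ring on S8 in the reaction as drawn, `CC(=O)[N:4]=[S@:8](c1ccco1)[CH2:6][C:2](C)=[CH2:9]>>CC(=O)[N:4]([CH2:9][C:2](C)=[CH2:6])[S:8]c1ccco1`.

As drawn, from left to right, this step is a [2,3] rearrangement of an allyl sulfilimine to an N-allyl sulfenamide.

What links the reacting atoms in the reactant? N4 is doubly bonded to S8, and S8 also carries the methylene carbon C6. C6 is joined to C2, which bears a methyl group and a double bond to the terminal methylene carbon C9. The furan ring is attached to S8 through the ring carbon next to the ring oxygen, and S8 is drawn as a stereocentre.

Which bonds change? C9-N4 forms and C6-S8 breaks. C2-C6 rises to a double bond and C9-C2 drops to a single bond.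

What does the product look like at these atoms? N4 has three neighbours: the acetyl carbon, C9 and S8. The nitrogen-sulfur bond is drawn single. S8 has two neighbours, N4 and the furan ring, and is drawn with no stereocentre. C6 is now the terminal methylene carbon of the allyl unit.

Every barrier is taken from the reactant at its lowest located minimum; barriers are told in electronic energy, at B3LYP-D3(BJ)/def2-SVP; a solvent model enters by single points alone, on the geometries optimised in the gas phase.

This step has a barrier of 14.0 kcal/mol in a conductor-like polarizable continuum model of acetonitrile and one of 13.0 kcal/mol in the SMD (solvation model based on density) continuum model of acetonitrile; that makes a shift of -1.0 kcal/mol.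

Among the steps counted for the class, 43 in all, this change of model moves the barrier by -0.7 kcal/mol in the median; -0.8 kcal/mol to -0.4 kcal/mol covers eight of ten steps; this step is one of the counted; it lies below that span.

Should a further step of the class come up, the barrier in the conductor-like model of acetonitrile less 0.7 kcal/mol serves as the estimate of the one in the SMD model of acetonitrile, plus or minus 0.3 kcal/mol (so far does the span reach from its median); the margin takes up the spread of the shift: how near a continuum model comes to a real solvent is another matter.

Worked through for this step, 14.0 kcal/mol less 0.7 kcal/mol equals 13.3 kcal/mol, and the calculation in the SMD model of acetonitrile has 13.0 kcal/mol; the two lie 0.3 kcal/mol apart, inside the margin; without the 0.7 kcal/mol of the rule the gap is 1.0 kcal/mol; the margin goes by the span's longer side, so a step past the end that lies nearer the median may still be inside it. On the same geometries the more reliable ωB97M-V/def2-TZVP puts this step's gas-phase barrier 10.4 kcal/mol higher than B3LYP-D3(BJ)/def2-SVP does.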